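Given `COc1ccc(/[C:5]([CH3:3])=[CH:2]/[C:7](C)=[O:9])cc1>>COc1ccc([C:5](=[CH2:3])/[CH:2]=[C:7](/C)[OH:9])cc1`, the forecaster thought first of the methyl group on C5, and mistakenly took its carbon-hydrogen bond to be strong and not acidic: that bond is allylic and γ to the carbonyl group, so it is in fact weakened and mildly acidic.

The step drawn here, read from left to right, is a [1,5] sigmatropic shift of hydrogen from a methyl group, cis to the carbonyl group, to the oxygen of an enone or enal, giving a dienol.

Before any number, what can be read off the drawing? C3 is the methyl carbon on C5, which also carries the methoxyphenyl group. C2 joins C5 to C7, and C7 carries O9 and a second methyl group. H3 has to leave C3 for O9: H3-C3 breaks and H3-O9 forms. In the same step C3-C5 rises to a double bond, C5-C2 drops to a single bond, C2-C7 rises to a double bond and C7-O9 drops to a single bond.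

What would that cost, and on what does an estimate rest? The forecaster argued that the methoxyphenyl group would donate electron density into the alkene and help H3 loosen. The forecaster reasoned that the dienol should be less stable than the enone, and that the step should therefore be endothermic. It concluded that the transition state should be late, with H3-C3 stretched considerably and H3-O9 already fairly formed. It expected a barrier above that of a simple acid-base tautomerization and below that of a shift through a smaller ring. The forecaster guessed one figure for the barrier and one length for each of those two bonds.

Three things have to be known now: the height of the climb, the place of H3 at the top, and the state of each bond there. Energies come first, and for them the convention has to be stated. The level is PBE0-D3(BJ)/def2-TZVP//B3LYP-D3(BJ)/def2-SVP in the gas phase, the energies are given in electronic energy and a barrier is counted from the minimum at the reactant end of the path, unless something else is named.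

How high is the climb to the top of the path? Level after level on the same structures (the saddle point and the minima on both sides, from B3LYP-D3(BJ)/def2-SVP), the barrier in electronic energy above the minimum at the reactant end of the path in the gas phase reads 26.0 kcal/mol at B3LYP-D3(BJ)/def2-SVP, 29.6 kcal/mol at B3LYP/6-31G(d), 27.8 kcal/mol at M06-2X/def2-TZVP, 27.7 kcal/mol at ωB97X-D/def2-SVP and 24.5 kcal/mol at PBE0-D3(BJ)/def2-TZVP. The blind forecast of 40.0 kcal/mol for the barrier in electronic energy above the minimum at the reactant end of the path at PBE0-D3(BJ)/def2-TZVP//B3LYP-D3(BJ)/def2-SVP in the gas phase came out 15.5 kcal/mol too high.

Does a continuum around the molecule alter that climb? The barrier, counted from the reactant at its lowest located minimum, rises by 1.1 kcal/mol on the way from the gas phase into the SMD (solvation model based on density) continuum model of acetonitrile, at B3LYP-D3(BJ)/def2-SVP, in electronic energy. The barrier, counted from the reactant at its lowest located minimum, moves by 0.6 kcal/mol on the way from the gas phase into the SMD (solvation model based on density) continuum model of toluene, at B3LYP-D3(BJ)/def2-SVP, in electronic energy: the two values count as about the same. Is that reading tied to one continuum model? The barrier, counted from the reactant at its lowest located minimum, rises by 1.3 kcal/mol on the way from the gas phase into a conductor-like polarizable continuum model of acetonitrile, at B3LYP-D3(BJ)/def2-SVP, in electronic energy. The barrier, counted from the reactant at its lowest located minimum, moves by 0.7 kcal/mol on the way from the gas phase into a conductor-like polarizable continuum model of toluene, at B3LYP-D3(BJ)/def2-SVP, in electronic energy: the two values count as about the same.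

How far apart do the two ends of the path lie? The step carries a reaction energy of 9.3 kcal/mol in electronic energy between the minima at the two ends of the path at PBE0-D3(BJ)/def2-TZVP//B3LYP-D3(BJ)/def2-SVP in the gas phase.

Next, the geometry of the moving hydrogen. What has happened on the side of C3? The optimised structures have H3-C3 at 1.09 Å at the reactant end of the path and H3-C3 at 1.40 Å at the transition state. The forecast of 1.40 Å for H3-C3 came out exactly right, which counts as a hit.

And on the side of O9? There the computed distances are H3-O9 at 0.97 Å at the product end of the path and H3-O9 at 1.24 Å at the transition state. The forecast of 1.25 Å for H3-O9 came out 0.01 Å too long, which counts as a hit.

How much bond remains at those distances? That question needs a second measure. By bond order is meant the Wiberg bond order in the IAO basis, by charge the IAO charge, at B3LYP-D3(BJ)/def2-SVP. In the calculation, the moving hydrogen sits between H3-C3 with a bond order of 0.43 at the transition state and H3-O9 with a bond order of 0.42. What of the bonds between C3 and O9? The carbon end shows C3-C5 with a bond order of 1.34 and C5-C2 with a bond order of 1.34. The oxygen end shows C2-C7 with a bond order of 1.38 and C7-O9 with a bond order of 1.40.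

Has charge moved with the hydrogen? The calculation places H3 with a charge of 0.17 e at the reactant end of the path and H3 with a charge of 0.27 e at the transition state. The atom it leaves has C3 with a charge of -0.41 e at the reactant end of the path and C3 with a charge of -0.47 e at the transition state. The atom it reaches has O9 with a charge of -0.43 e at the reactant end of the path and O9 with a charge of -0.44 e at the transition state.

How far has each bond gone? H3-C3 has covered 55% of the way to its product bond order, and H3-O9 has covered 51% of the way to its product bond order. H3-C3 and H3-O9 are about equally far along at the transition state. The two forming and breaking bonds have made 53% of their change in bond order on average at the transition state, with a synchronicity of 0.96 at the transition state.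

Is there any pause along the way? The path runs in one stage.

Where on the path, then, does the transition state stand? The blind forecast that the transition state would be late does not hold: the transition state is central.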